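Start with the groups at the reacting atoms, and keep the labelled reaction in front of you: `c1ccc([CH:7]=[N+:5]=[N-:4])cc1.COC[CH:2]=[CH2:6]>>COC[C@H:2]1[C@H:7](c2ccccc2)[N:5]=[N:4][CH2:6]1`. The step drawn here, read from left to right, is a 1,3-dipolar cycloaddition of a diazo compound to an alkene.

What sits on the diazo carbon? C7 bears a phenyl ring and one hydrogen, and a double bond joins it to N5. N5 carries the formal positive charge and stands between C7 and N4. N4 is the end of that chain: it carries the formal negative charge and bears no other group.

Now the alkene. What sits on its two carbons? C2 bears one hydrogen and a methoxymethyl group, which is a methylene carbon joined through an oxygen to a methyl group. That oxygen stands two bonds away from C2, and none of its bonds changes. C6 is the terminal carbon, with two hydrogens and no other group.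

Which atoms pair up? Read the labels on the product: C7 is bonded to C2, the alkene carbon with the substituent, and N4 is bonded to C6, the terminal carbon. You therefore have two new bonds: C7-C2 forms, and N4-C6 forms in the same step. Each of them joins an end of one molecule to an end of the other. C7-N5 drops to a single bond, and C2-C6 drops to a single bond. And N4-N5? You see it drawn as a double bond on both sides of the arrow.

What is new in the product? It holds a five-membered ring of three carbons and two nitrogens, and its formal charges are gone. The phenyl ring on C7 and the methoxymethyl group on C2 are now substituents on neighbouring ring atoms, and C7 and C2 are both drawn as stereocentres.

In this class two molecules meet at the saddle point; level, geometries and harmonic frequencies: B3LYP-D3(BJ)/def2-SVP; ideal gases, 298.15 K, 1 atm each; barriers count from the separated molecules. Added here are the changes in zero-point energy and thermal enthalpy and the entropy term, which is minus the temperature times the change in entropy. This reaction's barrier: 10.2 kcal/mol in electronic energy, 24.9 kcal/mol in free energy; the correction is +14.7 kcal/mol. The entropy term alone comes to +13.8 kcal/mol: at the saddle point two molecules move as one unit, and free motion has turned into vibration. 641 reactions counted for the class: a median correction of +14.4 kcal/mol, four in five between +13.4 kcal/mol and +15.5 kcal/mol; here it lies inside that range. What to try on a further reaction of the class: add 14.4 kcal/mol, allow a margin of 1.1 kcal/mol; at least four cases in five stayed inside that. 10.2 kcal/mol plus 14.4 kcal/mol makes 24.6 kcal/mol; computed: 24.9 kcal/mol; the gap, 0.3 kcal/mol, lies inside the margin.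

How often such an estimate holds was counted on some computed cases of the class; for further cases it may hold less often.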